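`C/[C:4](N)=[C:9](/N)[CH2:3][OH:6]`

Start with the ring in which the bonds change: four reacting atoms at the saddle point, C4, C9, C3 and O6, in this reaction: `C/[C:4](N)=[C:9](/N)[CH2:3][OH:6]>>C[C:4](N)([OH:6])[C:9](N)=[CH2:3]`. The steps classed with this one are steps that start from one molecule, taken from two public data sets and computed anew; they share one pattern of bonds with it: a carbon-oxygen bond forms, a carbon-oxygen bond breaks, a carbon-carbon single bond becomes a double bond and a carbon-carbon double bond becomes a single bond. The sorting looks at the changing bonds and at which of them share an atom, at nothing beyond in the molecule; the members hold up to 10 non-hydrogen atoms. What do you have on the left? An open chain of four carbons: a methyl group, then C4, C9 and C3, with the double bond drawn between C4 and C9. C4 bears the methyl group and an amino group. C9 bears a second amino group and is joined to C3. C3 is a methylene carbon that carries the hydroxyl group, and the oxygen of that group is O6. Which carbon holds this oxygen on the right? C4, the other end of the stretch C3, C9, C4. Look at the oxygen: C3-O6 breaks, and C4-O6 forms as a new bond. What happens in the carbon chain? C9-C4 drops to a single bond, and C3-C9 rises to a double bond. O6 has no bond to C9 in either structure. What is new in the product? C4 is now a saturated carbon that bears the hydroxyl group as well as its methyl and amino groups, and C3 is a methylene end, doubly bonded to C9. Is there a ring in either drawn molecule? There is none: both are open chains, and reactant and product are isomers. The two barriers told here count from the minimum at the reactant end of the path; in this class one molecule passes through the saddle point; all at B3LYP-D3(BJ)/def2-SVP, geometries and harmonic frequencies too, as an ideal gas at 298.15 K and 1 atm. Zero-point energy, thermal enthalpy and entropy all change on the way up; the first two changes, and minus the temperature times the third, make the electronic barrier a free energy of activation. In free energy the barrier of this step reads 56.0 kcal/mol, in electronic energy 58.0 kcal/mol: they differ by the correction, -2.0 kcal/mol. -2.2 kcal/mol is the median correction over 284 of the class's steps, and -3.3 kcal/mol to -0.7 kcal/mol holds four in five of them; the step told here lies inside that range. Taking 2.2 kcal/mol off the electronic barrier of each of these steps gave the one in free energy to within 1.5 kcal/mol in at least four cases in five: the margin to keep. Checked on this step itself: 55.8 kcal/mol from the rule, 56.0 kcal/mol from the calculation, a distance of 0.2 kcal/mol, inside the margin.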